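Both paths start from the same two bottles: the nitrone `C/[N+:7]([O-:5])=[CH:6]/c1ccc(F)cc1` and the alkyne `N#CC[C:2]#[CH:8]`. The nitrone brings a chain of three atoms, O5, N7 and C6, with a methyl group on N7 and the fluorophenyl ring on C6. The alkyne brings its triple bond, C2-C8, with the cyanomethyl group on C2 and a hydrogen on C8. Each path joins the two ends of that chain to the two alkyne carbons, and each closes a five-membered ring of N7, O5, C6, C2 and C8. Two bonds form on each path. C6-N7 drops to a single bond, and C2-C8 ends up as a ring double bond.

The fork lies in which alkyne carbon goes to which end of the chain. The substituted carbon at oxygen path runs `C/[N+:7]([O-:5])=[CH:6]/c1ccc(F)cc1.N#CC[C:2]#[CH:8]>>C[N:7]1[O:5][C:2](CC#N)=[CH:8][C@@H:6]1c1ccc(F)cc1`. There C6-C8 and O5-C2 form, and the cyanomethyl group ends up on the ring carbon bonded to O5, as in `CN1OC(CC#N)=C[C@@H]1c1ccc(F)cc1`. The substituted carbon at carbon path runs `C/[N+:7]([O-:5])=[CH:6]/c1ccc(F)cc1.N#CC[C:2]#[CH:8]>>C[N:7]1[O:5][CH:8]=[C:2](CC#N)[C@H:6]1c1ccc(F)cc1`. There C6-C2 and O5-C8 form, and the group ends up on the ring carbon bonded to C6, as in `CN1OC=C(CC#N)[C@H]1c1ccc(F)cc1`. That gives two different ring products from one flask, and a chemist wants to see how each path gets there.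

A note on the bonding figures ahead: the charges are IAO charges and the bond orders are of Wiberg's kind, in the IAO basis, at B3LYP-D3(BJ)/def2-SVP. How far has each new bond come at the saddle point? Take the substituted carbon at oxygen path, where the reacting atoms form a ring of five atoms. C6-C8 has made 34% of its change in bond order at the transition state of the substituted carbon at oxygen path, and O5-C2 has made 32% of its change in bond order. Now the other path, again with a ring of five reacting atoms. C6-C2 has made 32% of its change in bond order at the transition state of the substituted carbon at carbon path, and O5-C8 has made 35% of its change in bond order. At the transition state of the substituted carbon at carbon path, O5-C8 and C6-C2 are about equally far along. And where do the saddle points stand along the way? In the calculation, the transition state is early in both paths.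

Next come the energies, and the setting needs stating once: the setting, unless another is named: electronic energy, ωB97M-V/def2-TZVP//B3LYP-D3(BJ)/def2-SVP, the gas phase, with a barrier measured from the separated molecules. How high is each barrier from the shared starting pair? The barrier in electronic energy above the separated molecules at ωB97M-V/def2-TZVP//B3LYP-D3(BJ)/def2-SVP in the gas phase on the substituted carbon at carbon path, 12.3 kcal/mol, and that on the substituted carbon at oxygen path, 12.5 kcal/mol, are about the same. Written as a gap, the barrier in electronic energy above the separated molecules at ωB97M-V/def2-TZVP//B3LYP-D3(BJ)/def2-SVP in the gas phase of the substituted carbon at oxygen path and that of the substituted carbon at carbon path lie 0.2 kcal/mol apart, which counts as about the same. Does either path stand clear of the other? The substituted carbon at carbon path and the substituted carbon at oxygen path lie too close to name a winner.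

What about the far end of each path, the two ring products? The reaction energy in electronic energy between the separate, relaxed molecules of the two sides at ωB97M-V/def2-TZVP//B3LYP-D3(BJ)/def2-SVP in the gas phase on the substituted carbon at carbon path, -50.0 kcal/mol, and that on the substituted carbon at oxygen path, -50.1 kcal/mol, are about the same.

What sets the two transition states apart? Start with the nitrone carbon that each path uses in the same way: the charge on C6 at the transition state of the substituted carbon at carbon path, -0.03 e, and that at the transition state of the substituted carbon at oxygen path, -0.02 e, are about the same. Then the nitrone oxygen, which carries -0.41 e on O5 at the transition state of the substituted carbon at carbon path, with -0.43 e on O5 at the transition state of the substituted carbon at oxygen path beside it. The two alkyne carbons come next. The substituted carbon at oxygen path has -0.26 e on C8 and 0.03 e on C2. The substituted carbon at carbon path has -0.11 e on C2 at the transition state of the substituted carbon at carbon path and -0.13 e on C8.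

Finally, the barrier in electronic energy above the separated molecules at B3LYP-D3(BJ)/def2-SVP in the gas phase on the substituted carbon at carbon path, 8.0 kcal/mol, and that on the substituted carbon at oxygen path, 8.4 kcal/mol, are about the same.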